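Bonds to make and break, from `COCC[C:4]#[CH:5].C1CO[BH:8]O1>>COCC/[CH:4]=[CH:5]/[B:8]1OCCO1`: C5-B8 and C4-H8 form, B8-H8 breaks.

The step drawn here, read from left to right, is a hydroboration of an alkyne by a free monomeric borane, boron and hydrogen adding to one side over four centres.

The alkyne `[CH:5]#[C:4]CCOC` is an unbranched chain with its triple bond at one end. C5 is the terminal carbon and carries one hydrogen. C4 is the inner alkyne carbon and carries two methylene groups in a row, ending in a methoxy group. The borane `[BH:8]1OCCO1` is a five-membered ring of B8, two oxygens and two methylene carbons. B8 stands between the two oxygens and carries H8, which gives it three bonds. Both ends of B8-H8 go to the alkyne: the terminal carbon C5 takes boron, and the inner carbon C4 takes hydrogen. In the product `COCC/[CH:4]=[CH:5]/[B:8]1OCCO1`, C5-C4 is a double bond. C5 bears the boron ring and its own hydrogen, C4 bears the former H8 and the methoxy chain, and the chain and the boron ring lie on opposite sides of that double bond as drawn.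

B3LYP-D3(BJ)/def2-SVP for energies, geometries and harmonic frequencies alike, ideal gases at 298.15 K and 1 atm each; in this class two molecules meet at the saddle point, and barriers count from the separated molecules. The Gibbs free energy of activation is the electronic barrier plus the changes in zero-point energy and thermal enthalpy, plus the entropy term, which is minus the temperature times the change in entropy. This step's barrier: 31.1 kcal/mol in electronic energy, 43.0 kcal/mol in free energy; the correction is +11.9 kcal/mol. +12.5 kcal/mol is the entropy term by itself: where two molecules moved and turned freely, one unit does so at the saddle point, and the rest has become vibration. In the 76 steps counted for this class the median correction is +13.5 kcal/mol, four in five from +10.9 kcal/mol to +14.5 kcal/mol; this step's correction lies inside that range. Adding 13.5 kcal/mol to the electronic barrier of each of these steps gave the one in free energy to within 2.6 kcal/mol in at least four cases in five: the margin to keep. The rule's answer for this step is 44.6 kcal/mol, the calculated barrier 43.0 kcal/mol; they part by 1.6 kcal/mol: inside the margin.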